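`CC[N+:5](=[CH2:3])[O-:9].COC(=O)CC[C:8]#[CH:2]`

The ring in which the bonds change has five atoms at the transition state: C3, N5 and O9 from one molecule, C2 and C8 from the other. The drawn step lays them out: `CC[N+:5](=[CH2:3])[O-:9].COC(=O)CC[C:8]#[CH:2]>>CC[N:5]1[CH2:3][CH:2]=[C:8](CCC(=O)OC)[O:9]1`.

What has to be known about these atoms? Start with the left side. C3 is a methylene end, double-bonded to N5. N5 carries the ethyl group and a formal plus charge, and O9, attached to N5, carries a formal minus charge. In the other molecule C2 and C8 are joined by a triple bond. C2 is the terminal carbon with one hydrogen, and C8 bears a two-carbon chain that ends in the ester group.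

Now the right side. C3-C2 is a new bond and O9-C8 is a new bond, and these two close the ring. C3-N5 drops to a single bond, and C2 and C8 are joined by a double bond as drawn. The step drawn here, read from left to right, is a 1,3-dipolar cycloaddition of a nitrone to an alkyne.

That much the drawing settles. It leaves open how high the climb to the saddle point is, and what such a height refers to. Does this saddle point carry one number or several? If several, how far apart do they stand? And where does the path end?

A height needs its terms stated. Unless something else is named, an energy here is an electronic energy at ωB97M-V/def2-TZVP on geometries from B3LYP-D3(BJ)/def2-SVP in the gas phase and a barrier is counted from the separated molecules. For this saddle point the calculation arrives at a barrier of 10.0 kcal/mol above the separated molecules, in electronic energy at ωB97M-V/def2-TZVP//B3LYP-D3(BJ)/def2-SVP in the gas phase.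

Does that value belong to the saddle point alone, or also to the method that priced it? The test keeps the structures and changes the method. One set of structures, the saddle point and the minima on both sides as optimised at B3LYP-D3(BJ)/def2-SVP, gives a barrier in electronic energy above the separated molecules in the gas phase of 2.9 kcal/mol at B3LYP-D3(BJ)/def2-SVP, 11.1 kcal/mol at M06-2X/def2-TZVP, 2.5 kcal/mol at PBE0-D3(BJ)/def2-SVP, 8.5 kcal/mol at PBE0-D3(BJ)/def2-TZVP and 10.0 kcal/mol at ωB97M-V/def2-TZVP.

Each entry can now be set against the method that made the geometries. What separates the first two entries?

With B3LYP-D3(BJ)/def2-SVP as the reference, M06-2X/def2-TZVP//B3LYP-D3(BJ)/def2-SVP gives a barrier, counted from the separated molecules, that is 8.2 kcal/mol higher, in electronic energy in the gas phase.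

And the entry that uses the other functional with the basis set of the geometries?

With B3LYP-D3(BJ)/def2-SVP as the reference, PBE0-D3(BJ)/def2-SVP//B3LYP-D3(BJ)/def2-SVP moves the barrier, counted from the separated molecules, by no more than 0.4 kcal/mol, in electronic energy in the gas phase: the two values count as about the same.

What happens when that functional stays and the basis set changes?

With B3LYP-D3(BJ)/def2-SVP as the reference, PBE0-D3(BJ)/def2-TZVP//B3LYP-D3(BJ)/def2-SVP gives a barrier, counted from the separated molecules, that is 5.6 kcal/mol higher, in electronic energy in the gas phase.

One question remains: where does the step lead? The right side of the drawing gives the ring as `CCN1CC=C(CCC(=O)OC)O1`.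

The step shows a reaction energy that comes to -45.8 kcal/mol between the minima at the two ends of the path, in electronic energy at ωB97M-V/def2-TZVP//B3LYP-D3(BJ)/def2-SVP in the gas phase. The path shows a reaction energy that comes to -43.0 kcal/mol between the minima at the two ends of the path, in electronic energy at B3LYP-D3(BJ)/def2-SVP in the gas phase.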